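On seeing `N#CC[N:9]=[N+:1]=[N-:4].CC(=O)c1ccc(C[C:7]#[CH:5])cc1>>CC(=O)c1ccc(C[c:7]2[n:9](CC#N)[n:1][n:4][cH:5]2)cc1`, the forecaster pictured a three-atom dipole and a two-atom partner closing a five-membered ring in a single event. The step drawn here, read from left to right, is a 1,3-dipolar cycloaddition of an azide to an alkyne. Partner A is `N#CC[N:9]=[N+:1]=[N-:4]`, which bears N1, N4 and N9, and partner B is `[CH:5]#[C:7]Cc1ccc(C(C)=O)cc1`, which bears C5 and C7.

What do the structures themselves show? N9, N1 and N4 make up the azide chain, and N9 carries a cyanomethyl group. C7 and C5 are joined by the triple bond. C7 carries a benzyl arm whose benzene ring bears an acetyl group, and C5 carries a hydrogen. Two bonds form, N9-C7 and N4-C5, and they close a ring of five atoms: N9, N1, N4, C5 and C7.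

What should the climb cost? The forecaster reasoned that nothing would be broken outright. The cost should lie in bending the linear azide and the linear alkyne toward the ring geometry, and in the overlap of two poorly matched partners. The forecaster thought the substituents would do little to help. It reasoned that the cyano group would draw electron density from the azide and lower its occupied orbitals. It expected this to slow the reaction slightly. It judged the benzyl arm on C7 to be insulated by a saturated carbon and essentially neutral. It expected the contact between the cyanomethyl and benzyl groups to make this channel a little more costly. The forecaster concluded with a single figure for the barrier.

What should the saddle point look like? The forecaster mistook N4 for the more nucleophilic end of the dipole, which in an azide is the substituted nitrogen, here N9, and so reasoned that N4 should come closer to the unhindered terminal carbon C5. It expected N9-C7 to stay the longer contact on account of the two substituents. It pictured both distances as still well beyond final bond lengths; the forecaster concluded that the transition state would sit centrally between reactants and product.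

How high is the climb in the calculation? For the energies that follow, the level is ωB97M-V/def2-TZVP//B3LYP-D3(BJ)/def2-SVP in the gas phase, the energies are given in electronic energy and a barrier is counted from the complex of the two partners, unless something else is named. The computed path has a barrier that comes to 23.6 kcal/mol above the complex of the two partners, in electronic energy at ωB97M-V/def2-TZVP//B3LYP-D3(BJ)/def2-SVP in the gas phase. The blind forecast of 28.0 kcal/mol for the barrier in electronic energy above the complex of the two partners at ωB97M-V/def2-TZVP//B3LYP-D3(BJ)/def2-SVP in the gas phase proved 4.4 kcal/mol too high. Across the whole path stands a reaction energy that comes to -69.3 kcal/mol between the minima at the two ends of the path, in electronic energy at ωB97M-V/def2-TZVP//B3LYP-D3(BJ)/def2-SVP in the gas phase.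

How many stages does the path have? The path runs in one stage, with a single imaginary frequency of 408i cm-1 at its saddle point.

Which way do the electrons go? The frontier orbitals of the two partners give a first answer: the gap from the HOMO of partner B to the LUMO of partner A at B3LYP-D3(BJ)/def2-SVP, 5.3 eV, is smaller than the gap from the HOMO of partner A to the LUMO of partner B at B3LYP-D3(BJ)/def2-SVP, 6.1 eV. For the electron count and for the bonds below, the bond orders are of Wiberg's kind, in the IAO basis and the charges are IAO charges, at B3LYP-D3(BJ)/def2-SVP. In the calculation, partner B has given up 0.08 e of charge at the transition state, and partner A has taken up 0.08 e of charge at the transition state.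

How close have the reacting ends come? The optimised structure has N4-C5 measuring 2.09 Å at the transition state. The forecast of 2.15 Å for N4-C5 proved 0.06 Å too long, which counts as a hit. The second contact of the ring appears with N9-C7 measuring 2.27 Å. The forecast of 2.30 Å for N9-C7 proved 0.03 Å too long, which counts as a hit. The finished ring has N4-C5 measuring 1.36 Å at the product end of the path and N9-C7 measuring 1.37 Å.

How much bonding do those contacts carry? The structure of the saddle point has a bond order of 0.34 for N4-C5 at the transition state and a bond order of 0.23 for N9-C7. Inside the partners, the same structure has a bond order of 1.45 for N9-N1, a bond order of 2.08 for N1-N4 and a bond order of 2.52 for C7-C5.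

Where on the path, then, does the saddle point stand? N4-C5 stands at 25% of its change in bond order, and N9-C7 stands at 19% of its change in bond order. Across the pair, the two forming bonds have made 22% of their change in bond order on average, with a synchronicity of 0.86 at the transition state. The blind forecast that the transition state would be central does not hold: the saddle point is early.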